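Question: for the reaction `O[CH:7]=[CH2:8].C1[NH:6][CH:1]1[OH:9]>>O[CH:7]([CH3:8])[NH:6]C[CH:1]=[O:9]`, say which bonds change, where on the path the transition state lies, in what order the bonds change, and what the climb costs.

Start from the structures as drawn. The enol `[CH2:8]=[CH:7]O` carries a hydroxyl group on C7, and C8 is its terminal methylene carbon. The second molecule, `[OH:9][CH:1]1C[NH:6]1`, is a ring of three atoms made of two carbons and the nitrogen N6. Its carbon C1 bears the hydroxyl group whose oxygen is O9 and whose hydrogen is H9. In the product `[CH3:8][CH:7](O)[NH:6]C[CH:1]=[O:9]`, C7 holds the hydroxyl group and N6, C8 has become a methyl carbon, and C1 is the carbon of an aldehyde. Reading one side against the other gives the list of changes. C8-H9 forms. C7-N6 forms. O9-H9 breaks. N6-C1 breaks. C1-O9 rises to a double bond, and C7-C8 drops to a single bond. The reacting atoms C7, C8, H9, O9, C1 and N6 make a ring of six atoms in the transition state.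

What would one expect from these structures alone? The forecaster reasoned that the terminal carbon of an enol is its nucleophilic site, so that C8 should be the natural place for a proton to land. It reasoned that C7 would attract the lone pair of the nitrogen only once C8 is partly protonated. The forecaster therefore expected the proton to open the path, with O9-H9 stretching before C8-H9 is made. It expected the ring opening and the closure onto C7 to follow in the descent, so that the path would run in two stages around one saddle point. The forecaster thought that bond breaking would dominate ahead of the new heavy-atom bond, and it expected a late transition state on that ground. On the height, the forecaster argued that the opening of the small ring and the new carbonyl group should help, but that moving a hydroxyl proton onto carbon while four bonds reorganise should be costly.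

Two conventions are needed to follow the path: energies are given in electronic energy at B3LYP-D3(BJ)/def2-SVP in the gas phase, unless something else is named, and a barrier is counted from the complex of the two partners, and charges are IAO charges and bond orders are Wiberg bond orders in the IAO basis.

Where does the transition state lie, and where do the proton and the two bonds to nitrogen stand there? The calculation gives this point as the top of the profile: 26% into the stretch of the path in which the bonds change, the electronic energy at B3LYP-D3(BJ)/def2-SVP in the gas phase stands at 40.3 kcal/mol above the complex of the two partners; C8-H9 is 1.23 Å long (bond order 0.62), C7-N6 is 2.44 Å long (0.24), O9-H9 is 1.44 Å long (0.26), N6-C1 is 1.84 Å long (0.55). On the position: the blind forecast that the transition state would be late does not hold: judged by how far the bond changes have come, the transition state is central.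

The climb itself is a barrier in electronic energy above the complex of the two partners at B3LYP-D3(BJ)/def2-SVP in the gas phase that comes to 40.3 kcal/mol. Beside it, the calculation gives a barrier in electronic energy above the complex of the two partners at ωB97M-V/def2-TZVP//B3LYP-D3(BJ)/def2-SVP in the gas phase that comes to 47.8 kcal/mol. On the height: the blind forecast of 30.0 kcal/mol for the barrier in electronic energy above the complex of the two partners at B3LYP-D3(BJ)/def2-SVP in the gas phase came out 10.3 kcal/mol too low.

Do the bonds change one after the other? For the proton and the new bond to nitrogen, the calculation finds that along the path C7-N6 lags behind O9-H9, and along the path C8-H9 changes before C7-N6. On the two bonds to H9: the blind forecast that O9-H9 would change before C8-H9 along the path stays open: the calculation does not settle it. On the shape of the path: the forecast that the path would run in two stages does not hold: the path has a single stage.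

What remains to look at is the product end, where the distance between C7 and N6 and the gap between N6 and C1 tell how the exchange finishes: 99% into the stretch of the path in which the bonds change, the electronic energy at B3LYP-D3(BJ)/def2-SVP in the gas phase stands at -7.4 kcal/mol above the complex of the two partners; C8-H9 is 1.09 Å long (bond order 0.94), C7-N6 is 1.64 Å long (0.90), O9-H9 is 2.08 Å long (0.02), N6-C1 is 2.31 Å long (0.08).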